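Let us start with what stands on the board. The dipole is `CC(=O)[C:4]#[N+:7][O-:8]`: C4 carries an acetyl group on one side and the nitrogen N7 on the other, and N7 bears the formally negative oxygen O8. The alkene is `COC(=O)[CH:3]=[CH2:5]`: C3 carries the methyl ester group, and C5 is the plain methylene end. The product is `COC(=O)[C@@H:3]1[O:8][N:7]=[C:4](C(C)=O)[CH2:5]1`, where C4 is joined to C5 and O8 to C3. The bonds C4-C5 and O8-C3 are new bonds. C4-N7 drops to a double bond, and C5-C3 drops to a single bond. At the transition state the reacting atoms form a ring of five.

What would one say about the energies from the drawing alone? The forecaster reasoned that the acetyl group makes the dipole reactive toward the acrylate. It thought the polarity of the pair somewhat mismatched, but it expected the barrier to stay moderate all the same. For the reaction energy the forecaster argued that two pi bonds are traded for two sigma bonds. It reasoned that the dipole is a high-energy species, so the step should be strongly downhill. It expected a small penalty from conjugation of the acetyl group that it mistakenly thought would be partly lost; in the product that group stays conjugated with the C4-N7 double bond.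

Now we need a convention before we write any energy: energies are given in electronic energy at ωB97M-V/def2-TZVP//B3LYP-D3(BJ)/def2-SVP in the gas phase, unless something else is named, and a barrier is counted from the separated molecules. With that fixed, the calculation gives a barrier in electronic energy above the separated molecules at ωB97M-V/def2-TZVP//B3LYP-D3(BJ)/def2-SVP in the gas phase that comes to 7.5 kcal/mol. On this height, the blind forecast of 11.5 kcal/mol for the barrier in electronic energy above the separated molecules at ωB97M-V/def2-TZVP//B3LYP-D3(BJ)/def2-SVP in the gas phase was 4.0 kcal/mol too high. For the whole step we write down a reaction energy of -51.1 kcal/mol in electronic energy between the separate, relaxed molecules of the two sides at ωB97M-V/def2-TZVP//B3LYP-D3(BJ)/def2-SVP in the gas phase. The blind forecast of -45.0 kcal/mol for the reaction energy in electronic energy between the separate, relaxed molecules of the two sides at ωB97M-V/def2-TZVP//B3LYP-D3(BJ)/def2-SVP in the gas phase was 6.1 kcal/mol too high.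

From where do we count? The two partners can form a complex, and from that zero the same saddle point has a barrier in electronic energy above the complex of the two partners at ωB97M-V/def2-TZVP//B3LYP-D3(BJ)/def2-SVP in the gas phase that comes to 14.9 kcal/mol. At the geometry's own level, counted from the complex of the two partners the barrier in electronic energy at B3LYP-D3(BJ)/def2-SVP in the gas phase is 9.9 kcal/mol higher than counted from the separated molecules. One caution: in a basis of this size each partner borrows the other's basis functions once the two are close, which lowers the complex and the transition state by a few kcal/mol against the separated molecules (basis-set superposition).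

Next we keep the geometries and go through the levels: on the geometries optimised at B3LYP-D3(BJ)/def2-SVP, the saddle point's and those of the minima on both sides, the barrier in electronic energy above the separated molecules in the gas phase comes to 2.9 kcal/mol at B3LYP-D3(BJ)/def2-SVP, 9.3 kcal/mol at M06-2X/def2-TZVP, 3.2 kcal/mol at PBE0-D3(BJ)/def2-SVP, 8.1 kcal/mol at ωB97X-D/6-311+G(d,p) and 7.5 kcal/mol at ωB97M-V/def2-TZVP. Against the geometry's own level we note each shift in turn. In electronic energy in the gas phase, the change from B3LYP-D3(BJ)/def2-SVP to PBE0-D3(BJ)/def2-SVP//B3LYP-D3(BJ)/def2-SVP moves the barrier, counted from the separated molecules, by 0.3 kcal/mol, which counts as about the same. In electronic energy in the gas phase, the change from B3LYP-D3(BJ)/def2-SVP to ωB97X-D/6-311+G(d,p)//B3LYP-D3(BJ)/def2-SVP raises the barrier, counted from the separated molecules, by 5.3 kcal/mol. In electronic energy in the gas phase, the change from B3LYP-D3(BJ)/def2-SVP to M06-2X/def2-TZVP//B3LYP-D3(BJ)/def2-SVP raises the barrier, counted from the separated molecules, by 6.4 kcal/mol.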